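`CC(=O)N[c:9]1o[cH:6][cH:5][cH:7]1.C[N:2]=[O:3]`

I start with the ring in which the bonds change. At the saddle point the reacting atoms close a ring of six: C9, C7, C5 and C6 from `CC(=O)Nc1ccco1`, N2 and O3 from `CN=O`. The approach is exo. With labels the step is `CC(=O)N[c:9]1o[cH:6][cH:5][cH:7]1.C[N:2]=[O:3]>>CC(=O)N[C@@:9]12O[C@@H:6]([CH:5]=[CH:7]1)[O:3][N:2]2C`.

I read the bonds off the drawing. C9-N2 forms. C6-O3 forms. Two new bonds, then. C9 carries the acetamide nitrogen, and it is this carbon that takes N2. C6 carries a hydrogen and takes O3. Inside the furan, C9-C7 drops to a single bond. C5-C6 drops to a single bond. C7-C5 rises to a double bond. N2-O3 drops to a single bond. The product is `CC(=O)N[C@@:9]12[CH:7]=[CH:5][C@@H:6]([O:3][N:2]1C)O2`, a bicycle in which the old ring oxygen bridges C9 and C6.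

Now I need an energy, and I fix the convention: what follows is electronic energy at B3LYP-D3(BJ)/def2-SVP in the gas phase wherever nothing else is named, with each barrier counted from the separated molecules. The saddle point and the minima on both sides were optimised there. Every other level is a single point on those structures.

What is open? How high is the barrier at the geometry's own level? What does each of the other four levels do to it? What does each make of the reaction energy?

I take the shifts in turn, the first method's other basis set to begin. In the calculation, going from B3LYP-D3(BJ)/def2-SVP to B3LYP-D3(BJ)/def2-TZVP//B3LYP-D3(BJ)/def2-SVP, in electronic energy in the gas phase, raises the barrier, counted from the separated molecules, by 4.4 kcal/mol. For the next level, going from B3LYP-D3(BJ)/def2-SVP to M06-2X/def2-TZVP//B3LYP-D3(BJ)/def2-SVP, in electronic energy in the gas phase, raises the barrier, counted from the separated molecules, by 5.2 kcal/mol. Then come the two remaining levels. With the split-valence basis, going from B3LYP-D3(BJ)/def2-SVP to ωB97X-D/def2-SVP//B3LYP-D3(BJ)/def2-SVP, in electronic energy in the gas phase, raises the barrier, counted from the separated molecules, by 2.6 kcal/mol. With the triple-zeta basis, going from B3LYP-D3(BJ)/def2-SVP to ωB97X-D/def2-TZVP//B3LYP-D3(BJ)/def2-SVP, in electronic energy in the gas phase, raises the barrier, counted from the separated molecules, by 6.6 kcal/mol.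

Now the heights themselves, in the same order. As computed, the barrier in electronic energy above the separated molecules in the gas phase, always with the saddle point and the minima on both sides as optimised at B3LYP-D3(BJ)/def2-SVP, comes to 17.8 kcal/mol at B3LYP-D3(BJ)/def2-SVP, 22.2 kcal/mol at B3LYP-D3(BJ)/def2-TZVP, 23.1 kcal/mol at M06-2X/def2-TZVP, 20.4 kcal/mol at ωB97X-D/def2-SVP and 24.5 kcal/mol at ωB97X-D/def2-TZVP.

The reaction energies get their own pass. The geometry's own level yields a -4.9 kcal/mol reaction energy in electronic energy between the separate, relaxed molecules of the two sides at B3LYP-D3(BJ)/def2-SVP in the gas phase. Next stands a -0.3 kcal/mol reaction energy in electronic energy between the separate, relaxed molecules of the two sides at B3LYP-D3(BJ)/def2-TZVP//B3LYP-D3(BJ)/def2-SVP in the gas phase. The third entry is a -7.2 kcal/mol reaction energy in electronic energy between the separate, relaxed molecules of the two sides at M06-2X/def2-TZVP//B3LYP-D3(BJ)/def2-SVP in the gas phase. The fourth is a -8.6 kcal/mol reaction energy in electronic energy between the separate, relaxed molecules of the two sides at ωB97X-D/def2-SVP//B3LYP-D3(BJ)/def2-SVP in the gas phase. The series closes with a -4.5 kcal/mol reaction energy in electronic energy between the separate, relaxed molecules of the two sides at ωB97X-D/def2-TZVP//B3LYP-D3(BJ)/def2-SVP in the gas phase.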